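The bonds that have to be made and broken are named by the atom labels of the reaction `CC[N+:2](=[CH2:5])[O-:3].O=C(C(F)(F)F)[CH:9]=[CH2:1]>>CC[N:2]1[CH2:5][C@@H:9](C(=O)C(F)(F)F)[CH2:1][O:3]1`. As drawn, from left to right, this step is a 1,3-dipolar cycloaddition of a nitrone to an alkene. The nitrone `CC[N+:2](=[CH2:5])[O-:3]` is a chain of three atoms: C5, a methylene carbon, is double-bonded to N2, which carries the positive formal charge and an ethyl group, and N2 is bonded to O3, which carries the negative formal charge. The alkene `O=C(C(F)(F)F)[CH:9]=[CH2:1]` has its terminal methylene carbon C1 double-bonded to C9, and C9 bears the trifluoroacetyl group. Two bonds are new on the product side: C5-C9 forms between the methylene end of the nitrone and the substituted alkene carbon, and O3-C1 forms between the nitrone oxygen and the terminal alkene carbon. As drawn, no bond breaks outright: C5-N2 drops to a single bond, and C9-C1 drops to a single bond. The product `CC[N:2]1[CH2:5][C@@H:9](C(=O)C(F)(F)F)[CH2:1][O:3]1` is one molecule with a ring of five atoms, N2, C5, C9, C1 and O3, and the drawing gives it no formal charges. In the product, C9 is a stereocentre, drawn as a single configuration.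

Each reaction energy is the difference between the separate, relaxed molecules of the two sides: what the product side has, less what the reactant side has; the geometries, the harmonic frequencies and the energies all come from one level, B3LYP-D3(BJ)/def2-SVP in the gas phase; in this class two molecules become one; each species counts as an ideal gas at 1 atm, 298.15 K. In electronic energy the reaction energy is -29.3 kcal/mol, in free energy -11.9 kcal/mol: this step's correction comes to +17.4 kcal/mol. +14.2 kcal/mol is the entropy term by itself: two freely moving molecules have become one, which trades translation and rotation for vibration; the rest of the correction, +3.2 kcal/mol, is zero-point energy and thermal enthalpy. Taking every class together, over 22,021 computed steps in which two molecules become one, none larger than 28 non-hydrogen atoms, the corrections have their median at +18.1 kcal/mol; +16.1 kcal/mol to +19.7 kcal/mol holds four in five; so a step of no known class is estimated by its electronic reaction energy plus 18.1 kcal/mol, with 2.0 kcal/mol as the margin. That count is mostly of cycloadditions, though, and a whole class of any kind can lie outside its margin, often at about 15 kcal/mol. Among 493 counted steps of this class the median correction is +17.5 kcal/mol; +16.6 kcal/mol to +18.5 kcal/mol holds four in five; this step lies inside that range. The finer rule puts the reaction energy in free energy of a further step of the class at its electronic reaction energy plus 17.5 kcal/mol, margin 1.0 kcal/mol (how far that range reaches from its median); the margins told here describe the correction's spread, not the reaction energy's accuracy. This step by the coarser rule: -11.2 kcal/mol, against -11.9 kcal/mol from the calculation, a gap of 0.7 kcal/mol, inside that rule's margin of 2.0 kcal/mol. By the class's median, -29.3 kcal/mol plus 17.5 kcal/mol, the estimate for this step is -11.8 kcal/mol: a gap of 0.1 kcal/mol to the computed -11.9 kcal/mol, inside the class's margin of 1.0 kcal/mol; on this step the class's rule is the closer of the two.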